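The reactant is a branched diene that bears an acetyl group on one inner carbon and an amino group with a methyl group at the far alkene end; a terminal methylene group caps the other end. In the reaction `C=[C:7]([C:3](C)=O)/[C:2](C)=[C:4](/C)N>>C=[C:7]=[C:2](C)[C:4](C)(N)[C:3](C)=O` the acetyl group migrates along the carbon chain: C3-C4 forms and C3-C7 breaks, and the product is drawn as an allene beside a quaternary carbon that holds the amino, methyl and acetyl groups.

In e, and in the order reactant end of the path, transition state, product end, the labelled atoms bear these IAO charges, at B3LYP-D3(BJ)/def2-SVP: C3 0.36, 0.35, 0.38; C7 -0.03, -0.11, 0.01; C2 -0.09, 0.05, -0.03; C4 0.12, 0.07, 0.10. C2 is the methyl-bearing carbon of the enamine double bond, placed between the carbon that releases the acetyl group and the carbon that receives it, and on the way to the transition state C2 has become more positive by 0.14 e: the largest such shift among the labelled atoms.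

Bond by bond, the Wiberg order (IAO basis, at B3LYP-D3(BJ)/def2-SVP) at the reactant end of the path, the transition state, the product end: C3-C4 0.01, 0.33, 0.90; C3-C7 1.00, 0.35, 0.02; C7-C2 1.01, 1.25, 1.86; C2-C4 1.71, 1.19, 0.94. C3 is the carbonyl carbon of the acetyl group, and with C7, C2 and C4 it closes the ring of four reacting atoms at the transition state. Of its two bonds within that ring, at the transition state C3-C7, which breaks, has gone through 66% of its change in bond order, the most among the bonds that form or break, and C3-C4, which forms, through 35%, the least. Over the bonds that form or break (C3-C4 and C3-C7), and not over those that only change their order, the synchronicity at the transition state comes to 0.70; at 1 all of them would have gone through the same share of their change in bond order. Reactant end of the path, transition state, product end: in that order, the sum of the Wiberg orders of the changing bonds that end at one atom: C2 (C7-C2 and C2-C4): 2.72, 2.44, 2.80, the transition state's the lowest of the three. For the migration of the acetyl group from C7 to C4 the calculation gives a barrier in electronic energy above the minimum at the reactant end of the path at ωB97M-V/def2-TZVP//B3LYP-D3(BJ)/def2-SVP in the gas phase that comes to 76.0 kcal/mol.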